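Which bonds have to be made and which broken can be read from the labels of the reaction as drawn, `COC(=O)[CH:8]=[N+:7]=[N-:5].C[N:1]=[CH2:9]>>COC(=O)[C@@H:8]1[N:7]=[N:5][N:1](C)[CH2:9]1`. The step drawn here, read from left to right, is a 1,3-dipolar cycloaddition of a diazo compound to an imine. The diazo compound is the methyl ester of diazoacetic acid: C8 carries one hydrogen and the ester group and is doubly bonded to N7, which bears a formal positive charge and links C8 to the terminal N5, which bears a formal negative charge. The imine has a methylene end, C9, doubly bonded to N1, and N1 carries a methyl group. The single product molecule is a five-membered ring of three adjacent nitrogens and two carbons, with no formal charges. C8-C9 is a new bond, joining the ester-bearing carbon to the methylene end of the imine. N5-N1 is the other new bond, joining the terminal nitrogen to the imine nitrogen. No bond is drawn as lost outright: C8-N7 drops to a single bond, and C9-N1 drops to a single bond. In the ring, N1 has three single bonds, to N5, to C9 and to its methyl group. C8 bears four different groups, hydrogen, the ester group, N7 and C9, and the product is drawn with one configuration at this stereocentre. All energies are electronic energies in the gas phase; each reaction energy is taken between the separate, relaxed molecules of the two sides; only the level of the energy changes: the geometries are those of B3LYP-D3(BJ)/def2-SVP. The reaction energy of this step is -23.2 kcal/mol at B3LYP-D3(BJ)/def2-SVP, -25.2 kcal/mol at ωB97M-V/def2-TZVP; the shift is -2.0 kcal/mol. Within the class, over 68 counted steps, the shift has a median of -2.1 kcal/mol, eight of ten from -3.3 kcal/mol to -1.1 kcal/mol; among those counted, this step lies inside that span. Given a further step of the class, take 2.1 kcal/mol off its reaction energy at B3LYP-D3(BJ)/def2-SVP to estimate the one at ωB97M-V/def2-TZVP, with a margin of 1.2 kcal/mol, as far as that span reaches from the median; that margin is on the change of level alone. This step by the rule: -23.2 kcal/mol less 2.1 kcal/mol comes to -25.3 kcal/mol, where ωB97M-V/def2-TZVP gives -25.2 kcal/mol, a gap of 0.1 kcal/mol, inside the margin.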